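Look first at which groups sit on the reacting atoms in `c1ccc([C:3]#[N+:5][S-:6])cc1.C[CH:4]=[CH2:1]>>C[C@H:4]1[S:6][N:5]=[C:3](c2ccccc2)[CH2:1]1`. C3 carries a phenyl ring and is triple-bonded to N5, which holds the positive charge. S6 hangs on N5 as the end atom and holds the negative charge. On the alkene, C4 carries the methyl group and C1 is a plain methylene end.

As drawn, from left to right, this step is a 1,3-dipolar cycloaddition of a nitrile sulfide to an alkene.

Two new bonds form, C3-C1 and S6-C4. C1-C4 drops to a single bond. The carbon-nitrogen triple bond of the dipole ends up as the double bond of the product, a five-membered ring with sulfur and nitrogen side by side.

The forecaster reasoned that the nitrile sulfide was an unstable, high-energy dipole with a small orbital gap to simple alkenes. The forecaster expected a lower barrier for it than a nitrile oxide would have with the same alkene. It thought the phenyl group would change the barrier only modestly. The forecaster argued that the step would trade a triple bond for a double bond, add two new sigma bonds and relieve the charge separation of the dipole. The forecaster expected a strongly exothermic step. It thought the release would exceed that of a nitrile oxide addition because the dipole would be less stabilised.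

How high is the climb to the saddle point? Unless something else is named, barriers are counted from the separated molecules and given in electronic energy, in the gas phase, at ωB97M-V/def2-TZVP//B3LYP-D3(BJ)/def2-SVP. The calculation gives a barrier of 9.7 kcal/mol at ωB97M-V/def2-TZVP//B3LYP-D3(BJ)/def2-SVP in the gas phase, in electronic energy, above the separated molecules. The blind forecast of 12.0 kcal/mol for the barrier in electronic energy above the separated molecules at ωB97M-V/def2-TZVP//B3LYP-D3(BJ)/def2-SVP in the gas phase was 2.3 kcal/mol too high.

The two partners can also be counted from the complex they form, a minimum of its own at the start of the path. That count yields a barrier of 14.6 kcal/mol at ωB97M-V/def2-TZVP//B3LYP-D3(BJ)/def2-SVP in the gas phase, in electronic energy, above the complex of the two partners. How far apart do the two zeros lie? Counted from the complex of the two partners the barrier in electronic energy at B3LYP-D3(BJ)/def2-SVP in the gas phase is 6.4 kcal/mol higher than counted from the separated molecules. Keep basis-set superposition in mind: with a double-zeta basis, partners that sit close use each other's basis functions, so the complex and the saddle point both come out a few kcal/mol too low relative to the separated molecules.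

Now the method, with the structures left untouched. One set of structures, the saddle point and the minima on both sides as optimised at B3LYP-D3(BJ)/def2-SVP, gives a barrier in electronic energy above the separated molecules in the gas phase of 5.0 kcal/mol at B3LYP-D3(BJ)/def2-SVP, 10.5 kcal/mol at ωB97X-D/6-311+G(d,p), 11.2 kcal/mol at ωB97X-D/def2-TZVP and 9.7 kcal/mol at ωB97M-V/def2-TZVP. Set against B3LYP-D3(BJ)/def2-SVP, ωB97X-D/6-311+G(d,p)//B3LYP-D3(BJ)/def2-SVP raises the barrier, counted from the separated molecules, by 5.5 kcal/mol; both barriers are in electronic energy in the gas phase. In the same comparison, set against B3LYP-D3(BJ)/def2-SVP, ωB97X-D/def2-TZVP//B3LYP-D3(BJ)/def2-SVP raises the barrier, counted from the separated molecules, by 6.2 kcal/mol; both barriers are in electronic energy in the gas phase.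

The medium comes last, two solvents with two continuum models each. The barrier, counted from the separated molecules, rises by 2.3 kcal/mol on the way from the gas phase into a conductor-like polarizable continuum model of acetonitrile, at B3LYP-D3(BJ)/def2-SVP, in electronic energy. With the second model, the barrier, counted from the separated molecules, rises by 2.4 kcal/mol on the way from the gas phase into the SMD (solvation model based on density) continuum model of acetonitrile, at B3LYP-D3(BJ)/def2-SVP, in electronic energy. Turning to the other solvent, the barrier, counted from the separated molecules, rises by 1.2 kcal/mol on the way from the gas phase into a conductor-like polarizable continuum model of toluene, at B3LYP-D3(BJ)/def2-SVP, in electronic energy. Its second model gives this count: the barrier, counted from the separated molecules, rises by 1.9 kcal/mol on the way from the gas phase into the SMD (solvation model based on density) continuum model of toluene, at B3LYP-D3(BJ)/def2-SVP, in electronic energy.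

Where does the step lead? The path closes with a -47.5 kcal/mol reaction energy at ωB97M-V/def2-TZVP//B3LYP-D3(BJ)/def2-SVP in the gas phase, in electronic energy, between the minima at the two ends of the path. The same path has a -38.5 kcal/mol reaction energy at B3LYP-D3(BJ)/def2-SVP in the gas phase, in electronic energy, between the minima at the two ends of the path. The two sides show a -52.4 kcal/mol reaction energy at ωB97M-V/def2-TZVP//B3LYP-D3(BJ)/def2-SVP in the gas phase, in electronic energy, between the separate, relaxed molecules of the two sides. The blind forecast of -47.0 kcal/mol for the reaction energy in electronic energy between the separate, relaxed molecules of the two sides at ωB97M-V/def2-TZVP//B3LYP-D3(BJ)/def2-SVP in the gas phase was 5.4 kcal/mol too high.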